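`Fc1cc(F)cc([C:3](/[CH:4]=[CH:1]\[CH:7]=[CH2:9])=[CH2:6])c1>>Fc1cc(F)cc([C:3]2=[CH:4][CH:1]=[CH:7][CH2:9][CH2:6]2)c1`

`c1ccc(O[C:3](/[CH:4]=[CH:1]\[CH:7]=[CH2:9])=[CH2:6])cc1>>c1ccc(O[C:3]2=[CH:4][CH:1]=[CH:7][CH2:9][CH2:6]2)cc1`

The two reactions shown share their class: either one, taken from left to right as drawn, is a 6 pi electrocyclic ring closure.

The single change between the two reactions is the group on C3: the 3,5-difluorophenyl member carries a 3,5-difluorophenyl ring there, joined through one of its ring carbons, and the phenoxy member carries a phenoxy group, joined through its oxygen atom, with the phenyl ring attached to that oxygen. On the left-hand side of each reaction stands an open chain of six carbon atoms, running C6, C3, C4, C1, C7, C9, with a methylene carbon at either end. The right-hand side of each reaction is a single ring of six carbon atoms, with two ring double bonds joined by one single bond. For both members, C9-C6 forms between the two chain ends and closes the ring. C7-C1 and C4-C3, drawn single on the left, each rises to a double bond. C9-C7, C1-C4 and C3-C6, drawn double on the left, each drops to a single bond. The changed group stands directly on C3, an atom whose bonds change, on both sides: a branch of the chain on the left-hand side, a substituent of the ring on the right-hand side. C6, one end of the new bond, is bonded to C3, so the group stands one atom away from that bond.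

In the solvent model no structure is relaxed again: reactants and products stand as optimised in the gas phase; right-hand side less left-hand side, taken between the reactant and the product, each at its lowest located minimum: that is either member's reaction energy; the four reaction energies are electronic energies, computed at B3LYP-D3(BJ)/def2-SVP; two reaction energies within 1.0 kcal/mol of each other are too close to call; otherwise the more negative one is named as the lower.

Taken in the gas phase, the reaction energy is -21.9 kcal/mol in the 3,5-difluorophenyl member's case and -19.0 kcal/mol in the phenoxy member's: the 3,5-difluorophenyl member is lower in reaction energy by 2.9 kcal/mol.

In a conductor-like polarizable continuum model of acetonitrile the 3,5-difluorophenyl member shows a reaction energy of -21.8 kcal/mol, the phenoxy member one of -18.7 kcal/mol, so that the 3,5-difluorophenyl member lies 3.1 kcal/mol lower.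

The difference, the phenoxy member's reaction energy less the 3,5-difluorophenyl member's, is what a formal exchange would cost or give: the phenoxy member's reaction forwards together with the 3,5-difluorophenyl member's backwards.

As the medium changes, the 3,5-difluorophenyl member's reaction energy shifts by +0.1 kcal/mol, the phenoxy member's by +0.3 kcal/mol; the difference reads +2.9 kcal/mol in the gas phase and +3.1 kcal/mol in the conductor-like model of acetonitrile and so changes by 0.2 kcal/mol.

The count for this class covers 108 pairs built from 88 reactions: a pair's difference changes by a median of 0.2 kcal/mol, against 0.4 kcal/mol for a reaction energy alone, both as sizes; in eight pairs out of ten the change is 0.6 kcal/mol or less; 81 pairs can be ranked in the gas phase, and in the conductor-like model of acetonitrile the ranking is unchanged in 73, reversed in none and lost, as too close, in 8; this pair is part of that count.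

If the pair is a new one of this class, no correction is applied: the difference in the gas phase is taken over in the conductor-like model of acetonitrile, and eight times out of ten that misses by 0.6 kcal/mol or less; the ranking is kept in 73 of 81 ranked pairs; one reaction energy alone shifts by 0.4 kcal/mol in the median, at least double the 0.2 kcal/mol of a difference; whether the continuum model is right in itself, these counts do not say.

Carried over unchanged, this pair's difference would be off by 0.2 kcal/mol, within the 0.6 kcal/mol allowed; the ranking is the same both times: the 3,5-difluorophenyl member lies lower in the gas phase and in the conductor-like model of acetonitrile.

How often such an estimate holds was counted on some computed cases of the class; for further cases it may hold less often.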